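`COC(=O)[C:6]1=[C:4](c2c(F)c(F)c(F)c(F)c2F)[C@H:2]2O[C@@H:1]1[CH:3]=[CH:8]2`

Bonds to sort out: C2-C4 and C1-C6, in `COC(=O)[C:6]1=[C:4](c2c(F)c(F)c(F)c(F)c2F)[C@H:2]2O[C@@H:1]1[CH:3]=[CH:8]2>>COC(=O)[C:6]#[C:4]c1c(F)c(F)c(F)c(F)c1F.o1[cH:2][cH:8][cH:3][cH:1]1`.

As drawn, from left to right, this step is a retro-Diels-Alder loss of an alkyne from a 7-oxanorbornadiene to a furan.

Left side, one molecule: a bicycle, a six-carbon ring with a single oxygen bridging two opposite ring carbons. Those two bridgehead carbons are C1 and C2. Two links of two carbons each run between them. One link is C6 and C4, joined by a double bond, with C6 attached to C1 and C4 attached to C2. The other link is C3 and C8, also joined by a double bond, with C3 attached to C1 and C8 attached to C2. C6 carries the methyl ester group and C4 carries the pentafluorophenyl ring. C1, C2, C3 and C8 each carry one hydrogen.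

Right side, two molecules. One is furan, a five-membered ring with one oxygen. The other is an alkyne with the ester group at one end and the pentafluorophenyl ring at the other.

C2-C4 breaks and C1-C6 breaks: those are the two bonds that go. C6-C4 rises to a triple bond, and that carbon pair departs as the alkyne. The furan ring is built from C1, C2, C3, C8 and the bridging oxygen. In it, C2-C8 rises to a double bond, C3-C1 rises to a double bond, and C8-C3 drops to a single bond. Every bond that gains order links two atoms already bonded on the left side.

Each reaction energy is the difference between the separate, relaxed molecules of the two sides: what the product side has, less what the reactant side has; the class is one in which one molecule becomes two; energies, geometries and harmonic frequencies alike come from B3LYP-D3(BJ)/def2-SVP, gas phase; free energies are for ideal gases at 298.15 K, each species at 1 atm.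

This step's reaction energy: 19.6 kcal/mol in electronic energy, 1.8 kcal/mol in free energy; the correction is -17.8 kcal/mol.

The entropy term alone comes to -15.8 kcal/mol: two molecules move and turn freely where one did, and what was vibration is now free motion; the rest of the correction, -2.0 kcal/mol, is zero-point energy and thermal enthalpy.

For the 8,144 computed steps of whatever class in which one molecule becomes two, the largest with 24 non-hydrogen atoms, -15.1 kcal/mol is the median correction, and from -17.1 kcal/mol to -13.3 kcal/mol lie four in five; for a step whose class is not counted, that gives: electronic reaction energy less 15.1 kcal/mol, margin 2.0 kcal/mol. The margin is too narrow for some kinds of splitting, though, which take off about 18 kcal/mol.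

In this class by itself 242 steps are counted: a median correction of -15.6 kcal/mol, with four in five from -17.3 kcal/mol to -14.8 kcal/mol; the step told here stands under that range.

The finer rule puts the reaction energy in free energy of a further step of the class at its electronic reaction energy less 15.6 kcal/mol, margin 1.7 kcal/mol, that range's farthest reach from its median; it is the correction's spread that the margin measures: how accurate the reaction energy is at this level is another matter.

Worked on this step, the rule by the count of molecules gives 4.5 kcal/mol; computed: 1.8 kcal/mol; 2.7 kcal/mol apart, outside the count's margin of 2.0 kcal/mol.

The class's rule yields 19.6 kcal/mol less 15.6 kcal/mol, that is 4.0 kcal/mol, and leaves 2.2 kcal/mol to the computed 1.8 kcal/mol: outside the class's margin of 1.7 kcal/mol; of the two the class's rule lands nearer.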